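What the forecaster had before it in this case was limited: the two reacting structures, the bonds that change, the level, the medium and the question asked. It had no number from the calculation. The barrier, the bond lengths and the position of the transition state were all left for it to reason out from the drawings.

The step under discussion is `CCC[CH2:8][OH:1].C[C:2](c1ccoc1)=[O:5]>>CCC[CH:8]=[O:1].C[C@H:2](c1ccoc1)[OH:5]`. The step drawn here, read from left to right, is an uncatalysed transfer of two hydrogens from an alcohol to a carbonyl group. Partner A is `CCC[CH2:8][OH:1]`, which bears O1, H8, C8 and H1, and partner B is `C[C:2](=[O:5])c1ccoc1`, which bears C2 and O5.

The drawings settle the connectivity. In partner A, C8 bears O1, H8, a propyl chain and one further hydrogen, and O1 bears H1. In partner B, C2 bears a methyl group and a furan ring and is double-bonded to O5. As drawn, H8-C2 and H1-O5 form, and H8-C8 and O1-H1 break. C8-O1 rises to a double bond and C2-O5 drops to a single bond. The drawings are silent on the height of the barrier and on the geometry of the transition state.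

The forecaster pictured both hydrogens moving through one cyclic arrangement of C8, O1, H1, O5, C2 and H8. It reasoned that with no metal or acid present the activation of the carbonyl group would rest wholly on the delivery of H1 to O5. The forecaster thought the departure of H8 from C8 would be costly, and it thought C2 would be a poor acceptor because of conjugation with the furan ring and the methyl group. The forecaster reasoned that organising two molecules into one tight cyclic shape would add a further cost in free energy. It reasoned that the products should be somewhat less stable than the reactants, since an aldehyde would form from a primary alcohol and the ketone would give up its conjugation. The forecaster concluded that this should push the transition state toward the product side. For H1 the forecaster expected a place somewhat past the midpoint, with H1-O5 shorter than O1-H1. The forecaster concluded with a figure for the free-energy barrier, a length for each of these two bonds and a late transition state.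

The calculation can now be followed along the same atoms, beginning with H1. On the reactant side, H1 sits on O1, with O1-H1 measuring 0.98 Å at the reactant end of the path. The optimised transition state has O1-H1 measuring 1.24 Å at the transition state. The forecast of 1.28 Å for O1-H1 was 0.04 Å too long, which counts as a hit. On the side of O5, the same structure shows H1-O5 measuring 1.15 Å. The forecast of 1.15 Å for H1-O5 was exactly right, which counts as a hit. The transfer of H1 ends with H1-O5 measuring 0.97 Å at the product end of the path.

The other hydrogen passes from carbon to carbon. H8 begins with H8-C8 measuring 1.11 Å at the reactant end of the path. For H8, the transition state has H8-C8 measuring 1.33 Å at the transition state and H8-C2 measuring 1.36 Å. This transfer ends with H8-C2 measuring 1.11 Å at the product end of the path.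

For the next question a second measure comes in: by bond order is meant the Wiberg bond order in the IAO basis, by charge the IAO charge, at B3LYP-D3(BJ)/def2-SVP. In the optimised structure, the bond order of H8-C2 at the transition state, 0.44, and that of H1-O5, 0.48, are about the same. Of the two bonds that break, the bond order of O1-H1 at the transition state, 0.39, is smaller than that of H8-C8, 0.47. The carbon-oxygen bonds stand at a C8-O1 bond order of 1.32 at the transition state and a C2-O5 bond order of 1.25. On the carbon side, H8-C2 stands at 48% of its change in bond order, and H8-C8 stands at 50% of its change in bond order. At the transition state, H8-C8 and H8-C2 are about equally far along. On the oxygen side, H1-O5 stands at 56% of its change in bond order at the transition state, and O1-H1 stands at 56% of its change in bond order. H1-O5 and O1-H1 are about equally far along at the transition state. On average the four forming and breaking bonds stand at 52% of their change in bond order at the transition state. The blind forecast that the transition state would be late does not hold: the transition state is central. The path runs in one stage, and along the path H1-O5 and H8-C2 change together.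

Electron density also passes between the molecules: partner A has given up 0.19 e of charge at the transition state, and partner B has taken up 0.19 e of charge at the transition state. Partner A shows a charge of -0.02 e on C8 at the reactant end of the path beside a charge of 0.15 e on C8 at the transition state. Partner B shows a charge of 0.38 e on C2 at the reactant end of the path beside a charge of 0.27 e on C2 at the transition state.

The discussion now reaches the energies. The setting, unless another is named: free energy (harmonic, 1 atm), ωB97M-V/def2-TZVP//B3LYP-D3(BJ)/def2-SVP, the gas phase, with a barrier measured from the separated molecules. For the frontier orbitals, the gap from the HOMO of partner B to the LUMO of partner A at B3LYP-D3(BJ)/def2-SVP, 8.2 eV, is larger than the gap from the HOMO of partner A to the LUMO of partner B at B3LYP-D3(BJ)/def2-SVP, 5.9 eV. The cost of reshaping each molecule comes next: the electronic distortion energy of partner A at B3LYP-D3(BJ)/def2-SVP in the gas phase, 53.7 kcal/mol, is larger than that of partner B, 17.1 kcal/mol. Set against that cost stands an electronic interaction energy of -47.5 kcal/mol between the two distorted partners at the transition state at B3LYP-D3(BJ)/def2-SVP in the gas phase. The 53.7 kcal/mol of electronic energy to distort partner A, the 17.1 kcal/mol of electronic energy to distort partner B and the electronic interaction energy of -47.5 kcal/mol between them add up to the barrier of 23.3 kcal/mol in electronic energy above the separated molecules at B3LYP-D3(BJ)/def2-SVP in the gas phase.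

For the two sides of the equation, the calculation places a reaction energy of 4.9 kcal/mol in free energy (harmonic, 1 atm) between the separate, relaxed molecules of the two sides at ωB97M-V/def2-TZVP//B3LYP-D3(BJ)/def2-SVP in the gas phase. The climb to the transition state comes out as a 39.8 kcal/mol barrier in free energy (harmonic, 1 atm) above the separated molecules at ωB97M-V/def2-TZVP//B3LYP-D3(BJ)/def2-SVP in the gas phase. The blind forecast of 42.0 kcal/mol for the barrier in free energy (harmonic, 1 atm) above the separated molecules at ωB97M-V/def2-TZVP//B3LYP-D3(BJ)/def2-SVP in the gas phase was 2.2 kcal/mol too high.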